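`COc1cccc([C-:1]([CH:8]=[CH2:6])[N+:9](C)=[CH2:2])c1`

Three neighbours sit on the carbanion carbon C1 of the reactant `COc1cccc([C-:1]([CH:8]=[CH2:6])[N+:9](C)=[CH2:2])c1`: an aryl ring with a methoxy group meta to the point of attachment, the vinyl group made up of C8 and C6, and the nitrogen N9. N9 carries the positive formal charge, a methyl group and a double bond to the methylene carbon C2. The product is `COc1cccc([C:1]2=[CH:8][CH2:6][CH2:2][N:9]2C)c1`.

The step drawn here, read from left to right, is a 1,5-electrocyclisation of a C-vinyl azomethine ylide.

The reactant is an open chain running C2, N9, C1, C8, C6, with a negative formal charge on C1 and a positive one on N9. Each end of this chain, C2 and C6, is a methylene carbon with two hydrogens. The product carries no formal charges and holds a five-membered ring with one nitrogen atom. The new bond is C2-C6, which forms between the two methylene ends. C1-C8 rises to a double bond. N9-C2 drops to a single bond, and C8-C6 drops to a single bond. On the product side, C1 bears the aryl ring and N9, C8 bears one hydrogen, and C6 and C2 are both ring methylene carbons.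

The comparison is of electronic energies in the gas phase; each reaction energy is taken between the reactant and the product, each at its lowest located minimum; both levels are run on one set of geometries, from B3LYP-D3(BJ)/def2-SVP. This step's reaction energy is -38.6 kcal/mol at B3LYP-D3(BJ)/def2-SVP and -36.2 kcal/mol at B3LYP-D3(BJ)/def2-TZVP; the shift is +2.4 kcal/mol. Among the 124 steps counted for this class, the shift has a median of +2.9 kcal/mol, eight of ten from +2.3 kcal/mol to +3.9 kcal/mol; among those counted, this step lies inside that span. With a further step of this class in hand, the class's rule gives that step's reaction energy at B3LYP-D3(BJ)/def2-TZVP as the one at B3LYP-D3(BJ)/def2-SVP plus 2.9 kcal/mol; 1.0 kcal/mol is the margin (how far that span reaches from its median); it is the shift's spread that the margin measures: how near either level comes to the true value is another matter. Applied to this step, the rule turns -38.6 kcal/mol into -35.7 kcal/mol (plus 2.9 kcal/mol); the value computed at B3LYP-D3(BJ)/def2-TZVP is -36.2 kcal/mol, 0.5 kcal/mol away, inside the margin. On the same geometries the more reliable ωB97M-V/def2-TZVP gives this step a reaction energy of -46.6 kcal/mol.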